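`C[c:1]1[cH:2][cH:9]c(=O)o[cH:5]1.O=[N+]([O-])c1ccc([C:3]#[CH:8])cc1>>C[C:1]1=[CH:2][C@H:9]2C(=O)O[C@@H:5]1[CH:8]=[C:3]2c1ccc([N+](=O)[O-])cc1`

`C[c:1]1[cH:2][cH:9]c(=O)o[cH:5]1.CC(C)(C)[C:3]#[CH:8]>>CC(C)(C)[C:3]1=[CH:8][C@H:5]2OC(=O)[C@@H:9]1[CH:2]=[C:1]2C`

The two reactions drawn here belong to one class: read from left to right, each is a Diels-Alder reaction of a 2-pyrone with an alkyne.

Both members share one partner, a pyrone: a six-membered ring holding one ring oxygen and a carbonyl group. Its ring atoms run C1, C2, C9, the carbonyl carbon, the ring oxygen, C5 and back to C1. A methyl group stands on C1, and C2, C9 and C5 carry one hydrogen each. The diene runs over C9, C2, C1 and C5. The second partner in both members is a terminal alkyne, with C3 and C8 joined by the triple bond and a hydrogen on C8. Two bonds form: C9-C3 and C5-C8. No bond breaks as drawn. C1-C5 and C9-C2 each drop to a single bond, C2-C1 rises to a double bond, and C3-C8 is a double bond in the product. The one group that differs sits on C3, an atom that gains a bond. In the 4-nitrophenyl member it is a benzene ring carrying a nitro group opposite the point of attachment; in the tert-butyl member it is a quaternary carbon bearing three methyl groups. Each product is a bicyclic lactone with C9 and C5 as bridgeheads, linked by three two-atom bridges: the carbonyl carbon with the ring oxygen, C2 with C1, and C3 with C8. The methyl group remains on C1, and the varied group on C3.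

All barriers here are electronic energies from one level, B3LYP-D3(BJ)/def2-SVP; either member's barrier starts from the separated molecules; the energies in both media rest on the geometries optimised in the gas phase; a gap is called only where it is larger than 1.0 kcal/mol. In the gas phase the barrier is 15.7 kcal/mol for the 4-nitrophenyl member and 18.5 kcal/mol for the tert-butyl member; the gap is 2.8 kcal/mol, and the lower barrier is the 4-nitrophenyl member's. The 4-nitrophenyl member comes to a barrier of 15.9 kcal/mol in a conductor-like polarizable continuum model of acetonitrile, the tert-butyl member to one of 19.4 kcal/mol; between the two lies a gap of 3.5 kcal/mol, the 4-nitrophenyl member being the lower. The barriers move by +0.2 kcal/mol for the 4-nitrophenyl member and by +0.9 kcal/mol for the tert-butyl member between the gas phase and the conductor-like model of acetonitrile; the gap, the tert-butyl member's barrier less the 4-nitrophenyl member's, goes from +2.8 kcal/mol to +3.5 kcal/mol: a move of 0.7 kcal/mol. For the 533 pairs counted in this class, which 315 reactions make up, 1.2 kcal/mol is the median size of a barrier's move and 0.5 kcal/mol that of a gap's; eight of ten gaps move by 0.9 kcal/mol or less; the order that is called in the gas phase, in 344 pairs, stands in the conductor-like model of acetonitrile in 308, is turned round in none and is too close to call in 36; the count holds this pair too. For a further pair of this class, the gap in the conductor-like model of acetonitrile is usually found within 0.9 kcal/mol of the gap in the gas phase; a single barrier is another matter: its median move, 1.2 kcal/mol, is at least twice the gap's, 0.5 kcal/mol; none of these numbers says how accurate the continuum model is. This pair's gap moves by 0.7 kcal/mol, within the 0.9 kcal/mol that eight of ten keep; the pair's order holds: the 4-nitrophenyl member has the lower barrier in the gas phase and in the conductor-like model of acetonitrile.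

How often such an estimate holds was counted on some computed cases of the class; for further cases it may hold less often.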